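As someone who draws rings for a living, I start with what the two routes have in common: the same two molecules go in, and nothing leaves. On one side stands `CC[C:9]#[N+:1][CH2-:3]`, a three-atom partner with a methylene end, C3, on nitrogen and an ethyl group on the carbon at the other end, C9. Formal charges sit on this partner: minus on C3, plus on N1. On the other side stands `C[Se][CH:4]=[CH2:7]`, a small alkene with a methyl-bearing selenium on C4 and a bare methylene end at C7.

Each end of the three-atom partner has to find one alkene carbon, with N1 staying in the middle. Two new carbon-carbon bonds form in the same step, one at each end. Count the ring atoms in either product: three come from the partner and two from the alkene, giving a five-membered ring with one nitrogen in it.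

The fork lies in which alkene carbon goes to which end. The substituted carbon at substituted carbon path joins the ethyl-bearing C9 to the selenium-bearing C4, and C3 to C7, as in `CC[C:9]#[N+:1][CH2-:3].C[Se][CH:4]=[CH2:7]>>CC[C:9]1=[N:1][CH2:3][CH2:7][C@@H:4]1[Se]C`. Its product is `CC[C:9]1=[N:1][CH2:3][CH2:7][C@@H:4]1[Se]C`, with the selenium group on the ring carbon next to the carbon-nitrogen double bond. The substituted carbon at unsubstituted carbon path swaps the alkene ends: C9-C7 forms and C3-C4 forms, as in `CC[C:9]#[N+:1][CH2-:3].C[Se][CH:4]=[CH2:7]>>CC[C:9]1=[N:1][CH2:3][C@H:4]([Se]C)[CH2:7]1`. Its product is `CC[C:9]1=[N:1][CH2:3][C@H:4]([Se]C)[CH2:7]1`, with the selenium group on the ring carbon between the methylenes C3 and C7. On either path C4-C7 drops to a single bond, and the triple bond of the partner ends up as a double bond in the ring.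

That leaves plain questions. On each path, which of the two new bonds has come further at the transition state? How high is each barrier? How much do the two paths differ at all?

A word on the yardstick for progress: bond orders are Wiberg bond orders in the IAO basis and charges are IAO charges, at B3LYP-D3(BJ)/def2-SVP. Take the substituted carbon at substituted carbon path up to its transition state, where C9 meets C4 and C3 meets C7. Which new bond has come further there? C3-C7 and C9-C4 are about equally far along at the transition state of the substituted carbon at substituted carbon path. Now walk the substituted carbon at unsubstituted carbon path, where C9 meets C7 and C3 meets C4. Which new bond has come further here? C9-C7 and C3-C4 are about equally far along at the transition state of the substituted carbon at unsubstituted carbon path. And where on the road do these two structures sit? The transition state is early in both paths.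

With both structures in hand, the next thing a chemist asks is how high each one stands. What follows is electronic energy at ωB97M-V/def2-TZVP on geometries from B3LYP-D3(BJ)/def2-SVP in the gas phase, with each barrier counted from the separated molecules, wherever nothing else is named. Set side by side, the barrier in electronic energy above the separated molecules at ωB97M-V/def2-TZVP//B3LYP-D3(BJ)/def2-SVP in the gas phase on the substituted carbon at substituted carbon path, 4.1 kcal/mol, and that on the substituted carbon at unsubstituted carbon path, 4.6 kcal/mol, are about the same. Does one path stand clear of the other? The barrier in electronic energy above the separated molecules at ωB97M-V/def2-TZVP//B3LYP-D3(BJ)/def2-SVP in the gas phase of the substituted carbon at unsubstituted carbon path and that of the substituted carbon at substituted carbon path lie 0.5 kcal/mol apart, which counts as about the same. On that gap, the substituted carbon at substituted carbon path and the substituted carbon at unsubstituted carbon path lie too close to name a winner.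

What separates the two transition states? The two paths are about the same in the mean share of their change in bond order that the two forming bonds have made, the charge on C9, the charge on C3 and the synchronicity, all at the transition state. Left to compare are the charges on the two alkene carbons, whose roles swap across the fork. The calculation places a charge of -0.28 e on C4 at the transition state of the substituted carbon at substituted carbon path and a charge of -0.31 e on C7. The other structure has a charge of -0.28 e on C7 at the transition state of the substituted carbon at unsubstituted carbon path and a charge of -0.32 e on C4.

The two rings are isomers, with the selenium group in different spots. How do they compare as products? The reaction energy in electronic energy between the separate, relaxed molecules of the two sides at ωB97M-V/def2-TZVP//B3LYP-D3(BJ)/def2-SVP in the gas phase on the substituted carbon at substituted carbon path, -79.5 kcal/mol, and that on the substituted carbon at unsubstituted carbon path, -78.7 kcal/mol, are about the same. Last comes the pair of barriers from the geometry calculations themselves: the barrier in electronic energy above the separated molecules at B3LYP-D3(BJ)/def2-SVP in the gas phase on the substituted carbon at substituted carbon path, 1.8 kcal/mol, and that on the substituted carbon at unsubstituted carbon path, 2.3 kcal/mol, are about the same.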